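A: On seeing `[H]/N=[CH:4]/[CH2:6]C` go to `C[CH:6]=[C:4]=N` and `[H][H]`, the forecaster thought of a loss of dihydrogen through a single ring of four reacting atoms. One hydrogen sits on the imine carbon C4, the other on the neighbouring saturated carbon C6.

B: Read the changes off the drawing for me.

A: C6-H6 breaks, C4-H4 breaks, and H4-H6 forms. C6 carries a methyl group, C4 carries the nitrogen.

B: What did the forecaster make of the climb?

A: The forecaster reasoned that the orbital phases of two hydrogens leaving from adjacent atoms would go poorly with those of the new pi bond. It expected the cost of the elimination to be very large for that reason. The forecaster judged that the methyl group on C6 could not make up for the mismatch.

B: And the look of the saddle point?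

A: The forecaster assumed that the products would lie well above the imine, and that this would push the transition state toward the product side. It therefore expected a late saddle point. Both bonds from carbon to hydrogen should already be stretched there, and the two hydrogens should stand near the separation of free dihydrogen.

B: Did it treat the two breaking bonds alike?

A: The forecaster thought the bond on the imine carbon would be the stiffer one to break. It still guessed a clearly stretched distance for it.

B: Then geometry, starting with the new bond. Where do the two hydrogens stand?

A: The optimised saddle point has H4-H6 measuring 1.01 Å at the transition state, against H4-H6 measuring 0.76 Å at the product end of the path. The blind forecast of 1.00 Å for H4-H6 at the transition state was 0.01 Å too short, which counts as a hit.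

B: Now the bond at the imine carbon.

A: It starts with C4-H4 measuring 1.11 Å at the reactant end of the path, and the calculation finds C4-H4 measuring 1.33 Å at the transition state. On that distance, the forecast of 1.50 Å for C4-H4 was 0.17 Å too long.

B: How does the other breaking bond compare at the same point?

A: C6-H6 at the transition state, 1.74 Å, is longer than C4-H4, 1.33 Å.

B: What does the whole thing cost? State the convention before any energy.

A: The convention: unless something else is named, an energy here is an electronic energy at ωB97M-V/def2-TZVP on geometries from B3LYP-D3(BJ)/def2-SVP in the gas phase, and a barrier is counted from the minimum at the reactant end of the path. The path over the four-atom ring shows a 98.1 kcal/mol barrier in electronic energy above the minimum at the reactant end of the path at ωB97M-V/def2-TZVP//B3LYP-D3(BJ)/def2-SVP in the gas phase. The blind forecast of 88.0 kcal/mol for the barrier in electronic energy above the minimum at the reactant end of the path at ωB97M-V/def2-TZVP//B3LYP-D3(BJ)/def2-SVP in the gas phase was 10.1 kcal/mol too low.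

B: What energy separates the two ends?

A: Computed between them is a reaction energy of 41.2 kcal/mol in electronic energy between the minima at the two ends of the path at ωB97M-V/def2-TZVP//B3LYP-D3(BJ)/def2-SVP in the gas phase.

B: How far have the bonds come at the top? Define your measure.

A: A word on terms: by bond order is meant the Wiberg bond order in the IAO basis, by charge the IAO charge, at B3LYP-D3(BJ)/def2-SVP. For the bond at C6, C6-H6 stands at 69% of its change in bond order at the transition state. For the bond at C4, C4-H4 stands at 44% of its change in bond order, and for the new bond, H4-H6 stands at 36% of its change in bond order.

B: The skeleton bond between the two carbons?

A: The saddle point carries a C6-C4 bond order of 1.44.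

B: And the average over the bonds that form and break?

A: The three forming and breaking bonds have made 50% of their change in bond order on average.

B: That brings us to the position of the saddle point on the path.

A: The blind forecast that the transition state would be late does not hold: the saddle point is central.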